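I look at the drawing first: `FC(F)(F)[C:2](=[CH2:6])/[CH:4]=[CH:9]/CCC/[CH:5]=[CH:8]/F>>FC(F)(F)[C:2]1=[CH:4][C@H:9]2CCC[C@@H:5]2[C@@H:8](F)[CH2:6]1`. The trifluoromethyl group stands on C2. C2 carries the methylene end, C6, by a double bond and joins C4 by a single bond. C4 is double-bonded to C9. Three methylene groups link C9 to C5. C5 is double-bonded to C8, and C8 carries the fluorine.

As drawn, from left to right, this step is an intramolecular Diels-Alder reaction.

I do the bookkeeping now. Two bonds form: C6-C8 and C9-C5. C2-C4 rises to a double bond. C6-C2 drops to a single bond, C4-C9 drops to a single bond, and C8-C5 drops to a single bond. The product as drawn has a six-membered ring fused to a five-membered ring.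

The saddle point and the minima on both sides were optimised at B3LYP-D3(BJ)/def2-SVP. The saddle point has a trans ring fusion. Every other level I use is a single point on those geometries. Two questions stay open for me. How high is the barrier at each level? How far apart do the levels place it?

The level is B3LYP-D3(BJ)/def2-SVP in the gas phase, the energies are given in electronic energy and a barrier is counted from the reactant at its lowest located minimum, unless something else is named. I begin with the geometry's own level, which gives a barrier that comes to 24.8 kcal/mol above the reactant at its lowest located minimum, in electronic energy at B3LYP-D3(BJ)/def2-SVP in the gas phase. Next comes the level with the other basis set, and it gives a barrier that comes to 27.4 kcal/mol above the reactant at its lowest located minimum, in electronic energy at B3LYP-D3(BJ)/def2-TZVP//B3LYP-D3(BJ)/def2-SVP in the gas phase. Then comes the level with the other functional, and it gives a barrier that comes to 22.7 kcal/mol above the reactant at its lowest located minimum, in electronic energy at PBE0-D3(BJ)/def2-SVP//B3LYP-D3(BJ)/def2-SVP in the gas phase.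

I turn to the energy of the whole step, with the levels in the same order. I start from a reaction energy that comes to -37.2 kcal/mol between the reactant and the product, each at its lowest located minimum, in electronic energy at B3LYP-D3(BJ)/def2-SVP in the gas phase. Beside it I write a reaction energy that comes to -31.6 kcal/mol between the reactant and the product, each at its lowest located minimum, in electronic energy at B3LYP-D3(BJ)/def2-TZVP//B3LYP-D3(BJ)/def2-SVP in the gas phase. The last entry is a reaction energy that comes to -47.3 kcal/mol between the reactant and the product, each at its lowest located minimum, in electronic energy at PBE0-D3(BJ)/def2-SVP//B3LYP-D3(BJ)/def2-SVP in the gas phase.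

Now I go back to the barrier and take the shifts, one level at a time. I begin with the basis set: from B3LYP-D3(BJ)/def2-SVP to B3LYP-D3(BJ)/def2-TZVP//B3LYP-D3(BJ)/def2-SVP the barrier, counted from the reactant at its lowest located minimum, rises by 2.6 kcal/mol; both barriers are in electronic energy in the gas phase. I end with the other functional: from B3LYP-D3(BJ)/def2-SVP to PBE0-D3(BJ)/def2-SVP//B3LYP-D3(BJ)/def2-SVP the barrier, counted from the reactant at its lowest located minimum, falls by 2.1 kcal/mol; both barriers are in electronic energy in the gas phase. Outside that comparison, ωB97M-V/def2-TZVP, which benchmarks usually find more accurate, gives this step a barrier of 29.4 kcal/mol and a reaction energy of -40.8 kcal/mol on the same geometries.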